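In `COc1ccc(CNC(Nc2[nH]c3c(ccc(C(=O)[CH:5]=[CH2:8])c3)n2)=O)cc1.C1CCCC[CH:3]1>>c1cc(OC)ccc1CNC(=O)Nc1[nH]c2cc(C([CH:5][CH2:8][CH:3]3CCCCC3)=O)ccc2n1`, which bonds change when the substrate meets the cyclohexyl radical, and how high is the barrier?

C8 is the terminal methylene carbon of the alkene and carries only hydrogens. Its neighbour C5 is bonded to the carbonyl carbon, and that carbonyl sits on the benzene ring of the benzimidazole. C3 is the radical carbon of the cyclohexyl ring. The urea sits on the imidazole ring and carries the methoxybenzyl group. One new bond, C8-C3, forms, and C8-C5 becomes single. In the product C5 carries the unpaired electron beside the carbonyl. The drawing shows an attack of a carbon radical on the unsubstituted end of an alkene that bears a carbonyl group.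

The forecaster reasoned that the nucleophilic radical and the polarised alkene made a polar match. It reasoned that this match and the open terminal carbon should give an early transition state. The forecaster expected a long forming C8-C3 bond there. The forecaster argued that orienting the floppy partners would cost free energy. It expected a free energy barrier somewhat above the electronic one.

The calculated geometry has C8-C3 of length 2.40 Å at the transition state and C8-C5 at 1.35 Å at the transition state. Beside these stand C8-C5 at 1.33 Å at the path's start, C8-C5 at 1.48 Å at the product end of the path and C8-C3 at 1.55 Å at the end of the path. Concerning C8-C3, the blind forecast of 2.32 Å for C8-C3 in the transition state was 0.08 Å too short.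

For the energies, barriers count from the complex of the two partners, as gas-phase free energy (298 K and 1 atm, low modes after Grimme). Both energies and geometries stem from the neural network potential OrbMol v2. The calculation arrives at a barrier that comes to 5.1 kcal/mol. The blind guess of 7.5 kcal/mol for the barrier proved 2.4 kcal/mol too high. For the step as a whole, the computation returns a reaction energy that comes to -23.3 kcal/mol between the path's two minima. Only one starting conformer and arrangement of the partners was followed. The potential aims to copy ωB97M-V in def2-TZVPD.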